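`O=c1o[cH:6][cH:1][cH:4][cH:2]1.CC(=O)O[CH:8]=[CH2:9]>>CC(=O)O[C@H:8]1[C@@H:2]2C(=O)O[C@@H:6]([CH:1]=[CH:4]2)[CH2:9]1`

`O=c1o[cH:6][cH:1][cH:4][cH:2]1.Cc1ccc([CH:8]=[CH2:9])cc1>>Cc1ccc([C@H:8]2[C@@H:2]3C(=O)O[C@@H:6]([CH:1]=[CH:4]3)[CH2:9]2)cc1`

Each of the two reactions drawn here, read from left to right, is a Diels-Alder reaction of a 2-pyrone with an alkene.

The acetoxy member and the 4-methylphenyl member share one pyrone, a six-membered lactone ring in which the ring oxygen is bonded to the carbonyl carbon and the other four ring atoms are carbons carrying hydrogen. Going round the ring from the carbonyl carbon, the atoms are C2, C4, C1, C6 and then the ring oxygen, with double bonds drawn at C2-C4 and C1-C6. Each partner is an alkene with its double bond between C8 and C9, and C9 is an unsubstituted methylene end in both. The bond changes are the same in the two reactions: C2-C8 and C6-C9 form, and no bond breaks. C2-C4, C1-C6 and C8-C9 each drop to a single bond, and C4-C1 rises to a double bond. The one group that differs stands on C8, an atom that gains a bond. In the acetoxy member it is an acetoxy group, joined to C8 through its oxygen; in the 4-methylphenyl member it is a 4-methylphenyl group, joined to C8 through a ring carbon. Each product is a bridged bicyclic lactone, in which a new six-membered carbon ring with one double bond is spanned by the carbonyl carbon and the oxygen of the lactone. In both products, C2 bears the carbonyl carbon and C6 bears the lactone oxygen.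

Both media use one set of geometries, optimised in the gas phase; the two barriers have the same kind of zero: the separated molecules; at 1.0 kcal/mol or less a gap counts as too close to call; the kind of energy and the level stay the same throughout: electronic energy, at B3LYP-D3(BJ)/def2-SVP.

The acetoxy member's barrier stands at 16.0 kcal/mol and the 4-methylphenyl member's at 13.3 kcal/mol in the gas phase, a gap of 2.7 kcal/mol with the 4-methylphenyl member as the lower.

The barriers in a conductor-like polarizable continuum model of acetonitrile are 15.7 kcal/mol for the acetoxy member and 13.3 kcal/mol for the 4-methylphenyl member, a gap of 2.4 kcal/mol with the 4-methylphenyl member as the lower.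

Between the gas phase and the conductor-like model of acetonitrile the two barriers move by -0.3 kcal/mol (the acetoxy member) and 0.0 kcal/mol (the 4-methylphenyl member); with its sign, as the 4-methylphenyl member's barrier less the acetoxy member's, the gap reads -2.7 kcal/mol and then -2.4 kcal/mol: a move of 0.3 kcal/mol.

Over 178 counted pairs, made of 125 reactions of this class, the median size of a barrier's move is 0.6 kcal/mol, that of a gap's move 0.7 kcal/mol; 1.2 kcal/mol or less is the move of eight gaps in ten; counted over the 128 pairs whose gap is called in the gas phase: the same order in the conductor-like model of acetonitrile in 111, the other order in none, too close to call in 17; this pair is one of those counted.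

When a further pair of the class is taken up, take the gap in the gas phase as the estimate of the gap in the conductor-like model of acetonitrile, usually to within 1.2 kcal/mol; the barriers themselves move no further in this class: 0.6 kcal/mol in the median against 0.7 kcal/mol; how true the continuum model is lies outside these numbers.

The gap of this pair moves by 0.3 kcal/mol, which lies within the 1.2 kcal/mol that covers eight cases of ten; the order of the two holds, with the 4-methylphenyl member the lower in the gas phase as in the conductor-like model of acetonitrile.

How often such an estimate holds was counted on some computed cases of the class; for further cases it may hold less often.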